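The forecaster saw the drawn step, the bonds that change, the level and the medium, with no number from the calculation in front of it. The step as drawn is `[CH2:7]=[O+:8][O-:1].CC(=O)[C:2](C)=[CH2:9]>>CC(=O)[C@@:2]1(C)[CH2:7][O:8][O:1][CH2:9]1`. As drawn, from left to right, this step is a 1,3-dipolar cycloaddition of a carbonyl oxide to an alkene. Partner A is `[CH2:7]=[O+:8][O-:1]`, which bears O1, C7 and O8, and partner B is `[CH2:9]=[C:2](C)C(C)=O`, which bears C2 and C9.

Any chemist can read the next points off the drawing. Two bonds form, C7-C2 and O1-C9. The product is drawn as a five-membered ring with two adjacent oxygens. The C7-O8 double bond of partner A drops to a single bond, and the C2-C9 double bond of partner B drops to a single bond. C2 carries a methyl group and the acetyl group, while C9 is a methylene end. In the drawing, O1 has the formal negative charge and O8 the formal positive charge.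

The forecaster reasoned that O1 would be the nucleophilic end of partner A and that C7 would be its electrophilic end. It reasoned that the acetyl group should drain electron density from C9 and should leave C2 comparatively rich. The forecaster concluded that these polarities would match, with O1-C9 expected to lead and C7-C2 expected to lag. The forecaster thought that C7 would have trouble approaching C2 because that carbon would end up quaternary. From this one would expect O1-C9 to be the shorter distance at the transition state and C7-C2 to stay long. The forecaster assumed that this step would release a great deal of energy and that the complex of the two partners would be only weakly bound. It guessed a figure for the barrier counted from that complex. Both forming bonds should stay far from their final single-bond lengths, and the alkene should have hardly begun to bend. The forecaster concluded that the transition state would lie early.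

Now the energy of the climb. Energies are given in electronic energy at ωB97M-V/def2-TZVP//B3LYP-D3(BJ)/def2-SVP in the gas phase, unless something else is named, and a barrier is counted from the complex of the two partners. Keeping the structures of the saddle point and of the minima on both sides as B3LYP-D3(BJ)/def2-SVP gave them, the barrier in electronic energy above the complex of the two partners in the gas phase is 1.9 kcal/mol at B3LYP-D3(BJ)/def2-SVP, 4.0 kcal/mol at M06-2X/6-311+G(d,p), 1.2 kcal/mol at PBE0-D3(BJ)/def2-SVP, 3.6 kcal/mol at ωB97X-D/def2-SVP and 3.4 kcal/mol at ωB97M-V/def2-TZVP. The blind forecast of 9.0 kcal/mol for the barrier in electronic energy above the complex of the two partners at ωB97M-V/def2-TZVP//B3LYP-D3(BJ)/def2-SVP in the gas phase was 5.6 kcal/mol too high. For the whole step, the calculation gives a -60.0 kcal/mol reaction energy in electronic energy between the minima at the two ends of the path at ωB97M-V/def2-TZVP//B3LYP-D3(BJ)/def2-SVP in the gas phase.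

What do the partners pay to get into position? The electronic distortion energy of partner A at B3LYP-D3(BJ)/def2-SVP in the gas phase, 2.9 kcal/mol, and that of partner B, 2.3 kcal/mol, are about the same. Against that stands an electronic interaction energy of -12.0 kcal/mol between the two distorted partners at the transition state at B3LYP-D3(BJ)/def2-SVP in the gas phase. Which pairing of frontier orbitals lies closer in energy? The gap from the HOMO of partner A to the LUMO of partner B at B3LYP-D3(BJ)/def2-SVP, 5.1 eV, is larger than the gap from the HOMO of partner B to the LUMO of partner A at B3LYP-D3(BJ)/def2-SVP, 4.3 eV.

Now the geometry of the saddle point itself. The optimised structure has a C7-C2 distance of 2.52 Å at the transition state. The forecast of 2.45 Å for C7-C2 was 0.07 Å too short, which counts as a hit. The oxygen end comes next. Here the computed structure has an O1-C9 distance of 2.33 Å. The forecast of 2.05 Å for O1-C9 was 0.28 Å too short. Once the ring is closed, the molecule has a C7-C2 distance of 1.56 Å at the product end of the path and an O1-C9 distance of 1.41 Å.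

One more measure is needed for the last question. By bond order is meant the Wiberg bond order in the IAO basis, by charge the IAO charge, at B3LYP-D3(BJ)/def2-SVP. How far have the bonds come at the saddle point? The two new bonds show C7-C2 with a bond order of 0.17 at the transition state and O1-C9 with a bond order of 0.21. The two double bonds of the drawing show C7-O8 with a bond order of 1.46 and C2-C9 with a bond order of 1.64. The two forming bonds have made 18% of their change in bond order on average. The blind forecast that the transition state would be early holds: the saddle point is early.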